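`Clc1cccc([C:6]#[N+:4][O-:9])c1.O=C[C:1](Cl)=[CH2:3]`

The reacting atoms close a ring of five atoms, made of C6, N4 and O9 from one partner and C1 and C3 from the other. The three-atom partner is `Clc1cccc([C:6]#[N+:4][O-:9])c1`. In it C6 is attached to a chlorophenyl ring and is drawn with a triple bond to N4, which bears a formal positive charge, and O9 bears a formal negative charge. The two-atom partner is `O=C[C:1](Cl)=[CH2:3]`. Here C1 bears a chlorine atom and an aldehyde group, and C3 is a terminal methylene carbon. The product is `O=C[C@:1]1(Cl)[O:9][N:4]=[C:6](c2cccc(Cl)c2)[CH2:3]1`, a five-membered heterocycle in which every one of these atoms is a ring member.

Reading the drawn structures side by side gives the list of changes. Two bonds form: C6-C3 forms between the two carbon ends, and O9-C1 forms between the oxygen and the substituted carbon. The bond C6-N4 drops to a double bond, and C3-C1 drops to a single bond. The stereocentre of the product is C1, which carries chlorine, the aldehyde group, O9 and C3.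

Three questions are open. Do the two new bonds change together or one after the other? Where on the path does the transition state lie? How high is the barrier?

Two conventions are needed for what comes next. On the scheme, by bond order is meant the Wiberg bond order in the IAO basis. On the energies, the level is B3LYP-D3(BJ)/def2-SVP in the gas phase and the energies are given in electronic energy, unless something else is named; a barrier is counted from the complex of the two partners.

The path is taken from the reactant end, and the quantities to look at are the two distances across the open ring, carbon to carbon and oxygen to carbon. In the calculation, at 3% of the stretch of the path in which the bonds change the electronic energy at B3LYP-D3(BJ)/def2-SVP in the gas phase is 8.7 kcal/mol above the complex of the two partners, with C6-C3 at 2.51 Å (bond order 0.08), O9-C1 at 2.71 Å (0.04).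

The next thing to look at is the position of the saddle point. According to the computed path, the transition state comes at 29% of the stretch of the path in which the bonds change. The aldehyde carbonyl group there is s-cis to the reacting C3-C1 double bond. The climb to the saddle point comes out as a barrier in electronic energy above the complex of the two partners at B3LYP-D3(BJ)/def2-SVP in the gas phase that comes to 13.2 kcal/mol. A single-point energy on the same geometries yields a barrier in electronic energy above the complex of the two partners at ωB97M-V/def2-TZVP//B3LYP-D3(BJ)/def2-SVP in the gas phase that comes to 16.3 kcal/mol.

Then comes the question of sequence, which is judged by the bond orders of the two new bonds along the whole stretch. As for the sequence, along the path O9-C1 lags behind C6-C3. The marks of the two bonds can be set side by side: C6-C3 reaches half of its change at 37% of the stretch of the path in which the bonds change, and O9-C1 reaches half of its change at 67% of that stretch.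

What remains is the product end, where the same two distances are now ring bonds of the heterocycle and the energy is again counted from the same zero. At this end, at 98% of the stretch of the path in which the bonds change the electronic energy at B3LYP-D3(BJ)/def2-SVP in the gas phase is 30.0 kcal/mol below the complex of the two partners, with C6-C3 at 1.53 Å (bond order 0.99), O9-C1 at 1.53 Å (0.88).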